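`[O:9]=[C:4]=[CH2:1].N[NH:8][N+:2]#[C-:3]`

Question: what does replacing the methyl group on N8 by an amino group do to the step in which an isocyanide and ketene join to give a cyanoacetamide?

How high is the barrier in each case, and does anything at the transition state change along with it? Begin with the structures. The amino member is `[O:9]=[C:4]=[CH2:1].N[NH:8][N+:2]#[C-:3]>>N[NH:8][C:4](=[O:9])[CH2:1][C:3]#[N:2]`, and the methyl member is `[O:9]=[C:4]=[CH2:1].C[NH:8][N+:2]#[C-:3]>>C[NH:8][C:4](=[O:9])[CH2:1][C:3]#[N:2]`. The ketene `[CH2:1]=[C:4]=[O:9]` is common to both. The isocyanide partner is `[C-:3]#[N+:2][NH:8]N` in one case and `[C-:3]#[N+:2][NH:8]C` in the other. The varied group stands on N8 itself, an atom that takes part directly in the reaction. As drawn, N8 gives up its link to the isocyanide nitrogen N2 and takes up a link to the carbonyl carbon C4 of the ketene. In labels: N8-N2 breaks, N8-C4 forms, and C1-C3 forms between the methylene end of the ketene and the isocyanide carbon. The reacting atoms C1, C3, N2, N8 and C4 make up a ring of five atoms at the transition state in both members.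

For the energies, barriers are counted from the complex of the two partners; unless something else is named they are given in electronic energy, in the gas phase, at ωB97M-V/def2-TZVP//B3LYP-D3(BJ)/def2-SVP. As to the effect of the exchange, from the methyl member to the amino member the barrier in electronic energy above the complex of the two partners at ωB97M-V/def2-TZVP//B3LYP-D3(BJ)/def2-SVP in the gas phase goes down by 2.1 kcal/mol, from 28.9 kcal/mol to 26.8 kcal/mol.

Now the transition states; bond orders are Wiberg bond orders in the IAO basis and charges are IAO charges, at B3LYP-D3(BJ)/def2-SVP. The group stands on N8. The bond to ask about next is N8-N2, the one that breaks at that atom. How far has it come, set against the two new bonds? In the amino case, at the transition state of the amino member, N8-N2 is less advanced than N8-C4, and at the transition state of the amino member, N8-N2 is less advanced than C1-C3. For the other group, at the transition state of the methyl member, N8-N2 is less advanced than N8-C4, and C1-C3 is further along than N8-N2 at the transition state of the methyl member. On the position along the path, the transition state is early in both members.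

Which quantities stay put when the group is exchanged? According to the computed bond orders and charges, the two members are about the same in the share of its change in bond order that C1-C3 has made, the share of its change in bond order that N8-C4 has made, the share of its change in bond order that N8-N2 has made, the charge on C3, the charge on C1 and the charge on C4, all at the transition state.

What differs, then? Look at the atom that carries the group: the charge on N8 at the transition state of the methyl member, -0.15 e, is more negative than that at the transition state of the amino member, -0.07 e. Its neighbour in the breaking bond carries a charge of -0.22 e on N2 at the transition state of the methyl member and a charge of -0.24 e on N2 at the transition state of the amino member.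

Where does the step end? The products are `N#CCC(=O)NN` and `CNC(=O)CC#N`, each with a nitrile and an amide group, and the reaction energy in electronic energy between the minima at the two ends of the path at ωB97M-V/def2-TZVP//B3LYP-D3(BJ)/def2-SVP in the gas phase for the methyl member, -84.2 kcal/mol, is lower than that for the amino member, -82.9 kcal/mol.

Finally, the barriers at the level of the geometries themselves. The methyl member has a barrier of 26.5 kcal/mol in electronic energy above the complex of the two partners at B3LYP-D3(BJ)/def2-SVP in the gas phase for the methyl member. The amino member has a barrier of 24.4 kcal/mol in electronic energy above the complex of the two partners at B3LYP-D3(BJ)/def2-SVP in the gas phase for the amino member.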